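On seeing `CC(C)C[S@](C)=O`, the forecaster thought of an internal elimination that would run through a ring of five atoms. Look at the labelled reaction with me: `C[CH:1](C)[CH2:9][S@:8](C)=[O:7]>>C[C:1](C)=[CH2:9].C[S:8][OH:7]`. What has to happen? H1 sits on C1, the carbon that also bears two methyl groups. O7 sits on S8, and S8 is joined to the methylene carbon C9. In the step H1-O7 forms, H1-C1 breaks and C9-S8 breaks, while C1-C9 rises to a double bond and S8-O7 drops to a single bond. Out come `[CH2:9]=[C:1](C)C` and `C[S:8][OH:7]`. Count the ring for yourself: H1, C1, C9, S8, O7.

How high did the forecaster expect the climb to be? The forecaster reasoned that positive character would build up at C1 as the bond to sulfur stretched, but had the usual polarity backwards: the sulfur leaves from C9, while C1 gives up a proton. It reasoned that the two methyl groups on C1 would stabilise that character, and that this should bring the barrier down. On the same mistaken picture, the forecaster judged that the unsubstituted C9 could take on some carbanion character at no special cost. The forecaster held that the small methylsulfinyl group would leave room in the ring, so it expected a barrier a little under what it thought usual for simpler alkyl sulfoxides.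

And the geometry? The forecaster pictured H1 roughly midway between C1 and O7, with the bond to carbon expected to be clearly stretched. It thought that bond making and bond breaking would both stand near the middle of their course, so it guessed a central transition state.

Now to the calculation, geometry before energy. At the start, the calculation gives H1-C1 at 1.11 Å at the reactant end of the path and C9-S8 at 1.86 Å. At the saddle point it gives lengths of 1.30 Å for H1-O7 and 1.31 Å for H1-C1 and 2.43 Å for C9-S8 at the transition state. Are the four atoms of the chain lined up for the transfer? The calculation finds an angle H1-C1-C9-S8 of 1° at the transition state. At the other end of the transfer you find H1-O7 at 0.98 Å at the product end of the path.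

How far has each bond come? A word on the yardstick: the bond orders are of Wiberg's kind, in the IAO basis and the charges are IAO charges, at B3LYP-D3(BJ)/def2-SVP. The calculation gives an H1-O7 bond order of 0.40 at the transition state and an H1-C1 bond order of 0.47. For the bond to sulfur, the bond order of C9-S8 at the transition state, 0.41, is smaller than that of H1-C1, 0.47. The carbon-carbon bond shows a C1-C9 bond order of 1.35 at the transition state. Counted as progress, on average the three forming and breaking bonds stand at 50% of their change in bond order, and along the path the bonds change in one stage.

What about the charge that the forecaster placed at C1? The calculation gives a charge of -0.09 e on C1 at the reactant end of the path and a charge of -0.12 e on C1 at the transition state. On sulfur it gives a charge of 1.04 e on S8 at the reactant end of the path and a charge of 0.63 e on S8 at the transition state.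

Now you need the energy, and with it the convention: barriers are counted from the reactant at its lowest located minimum; unless something else is named they are given in electronic energy, in the gas phase, at M06-2X/def2-TZVP//B3LYP-D3(BJ)/def2-SVP. The calculation gives a 36.8 kcal/mol barrier in electronic energy above the reactant at its lowest located minimum at M06-2X/def2-TZVP//B3LYP-D3(BJ)/def2-SVP in the gas phase. For the whole step it gives a reaction energy of 14.7 kcal/mol in electronic energy between the separate, relaxed molecules of the two sides at M06-2X/def2-TZVP//B3LYP-D3(BJ)/def2-SVP in the gas phase.

Let us go through the guesses one by one. On the height of the climb: the blind forecast of 29.0 kcal/mol for the barrier in electronic energy above the reactant at its lowest located minimum at M06-2X/def2-TZVP//B3LYP-D3(BJ)/def2-SVP in the gas phase came out 7.8 kcal/mol too low. On the new bond to oxygen: the blind forecast of 1.28 Å for H1-O7 at the transition state came out 0.02 Å too short, which counts as a hit. On the bond from carbon to hydrogen: the forecast of 1.33 Å for H1-C1 came out 0.02 Å too long, which counts as a hit. On the place of the saddle point along the way: the blind forecast that the transition state would be central holds: the transition state is central.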